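Vinyl member: `C=C[N:6]=[N+:1]=[N-:9].Clc1cccc([C:2]#[CH:7])c1>>C=C[n:6]1[n:1][n:9][cH:7][c:2]1-c1cccc(Cl)c1`

Methyl member: `C[N:6]=[N+:1]=[N-:9].Clc1cccc([C:2]#[CH:7])c1>>C[n:6]1[n:1][n:9][cH:7][c:2]1-c1cccc(Cl)c1`

The pair shown is made of two reactions of a single class: each time, from left to right as drawn, a 1,3-dipolar cycloaddition of an azide to an alkyne.

Both members share one alkyne, in which the terminal carbon C7 carries hydrogen and the inner carbon C2 carries a phenyl ring with a chlorine atom meta to the triple bond. On the left-hand side of each reaction this alkyne stands beside an azide, a chain of three nitrogen atoms, N6, N1 and N9, with a formal positive charge on N1 and a formal negative charge on N9. The right-hand side of each reaction is one neutral molecule, a triazole ring of five atoms, closed in the sequence N6, N1, N9, C7, C2, and the formal charges are gone. Two bonds are new: N6-C2 and N9-C7. The triple bond C2-C7 and the double bond N1-N9 of the left-hand side are ring bonds on the right-hand side. One group separates the members, and it sits on N6 on both sides, directly on an atom whose bonds change: a vinyl group in the vinyl member, a methyl group in the methyl member. In the vinyl member the inner carbon of the group is bonded to N6, and the methylene end lies one bond beyond that carbon.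

Right-hand side less left-hand side, taken between the separate, relaxed molecules of the two sides: that is either member's reaction energy; which member has the lower, that is the more negative, reaction energy is said only for differences above 1.0 kcal/mol; only the level changes; the reaction energies stay electronic and in the gas phase; reactants and products keep the structures optimised at B3LYP-D3(BJ)/def2-SVP, at whichever level their energy is computed. At M06-2X/def2-TZVP the reaction energy of the vinyl member is -67.4 kcal/mol and that of the methyl member -71.3 kcal/mol; the methyl member's reaction energy is the lower of the two, by 3.9 kcal/mol. The vinyl member has a reaction energy of -70.8 kcal/mol at ωB97M-V/def2-TZVP, the methyl member one of -74.5 kcal/mol; the two differ by 3.7 kcal/mol, with the methyl member the lower. Run the methyl member's reaction forwards and the vinyl member's backwards, on paper: the energy of that exchange is the methyl member's reaction energy less the vinyl member's. The vinyl member's reaction energy shifts by -3.4 kcal/mol between M06-2X/def2-TZVP and ωB97M-V/def2-TZVP; the methyl member's shifts by -3.2 kcal/mol: the difference goes from -3.9 kcal/mol to -3.7 kcal/mol, a change of 0.2 kcal/mol. Within the class (697 counted pairs from 504 reactions), 0.2 kcal/mol is the median size of a difference's change, 3.5 kcal/mol that of a reaction energy's shift; in eight pairs out of ten the change is 0.4 kcal/mol or less; ranking is possible at M06-2X/def2-TZVP for 469 pairs: at ωB97M-V/def2-TZVP the ranking comes out the same in 432, opposite in none, too close to call in 37; this pair was itself counted for the class. In the case of one more pair from this class, no correction is applied: the difference at M06-2X/def2-TZVP is taken over at ωB97M-V/def2-TZVP, and eight times out of ten that misses by 0.4 kcal/mol or less; the ranking is kept in 432 of 469 ranked pairs; one reaction energy alone shifts by 3.5 kcal/mol in the median, at least double the 0.2 kcal/mol of a difference; the counts compare one setting with the other and give no verdict on either level. For this pair the rule is off by 0.2 kcal/mol, a miss within the 0.4 kcal/mol that covers eight pairs in ten; at M06-2X/def2-TZVP as at ωB97M-V/def2-TZVP, the lower reaction energy belongs to the methyl member.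

How often such an estimate holds was counted on some computed cases of the class; for further cases it may hold less often.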